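Here is today's problem. Take the reaction `C[NH:8][CH:2]=O.C=[CH:6][NH:5]N>>C=[CH:6][NH:8]C.N[NH:5][CH:2]=O`. How high is the barrier, and how long is each of the four changing bonds at the transition state? Energies are given in electronic energy at B3LYP-D3/TZVP in the gas phase, unless something else is named, and a barrier is counted from the separate reactants, each as the data set optimised it on its own. Bond orders and charges are ours, at B3LYP-D3(BJ)/def2-SVP on the geometries of the RGD1 data set; the energies are that set's own, at B3LYP-D3/TZVP; the set assigned the saddle point to this reaction with a trained classifier, and it reports no path followed from it at a DFT level.

Now the solution, and you begin with the drawn structures. In the formamide `C[NH:8][CH:2]=O` the nitrogen N8 carries a methyl group and is bonded to the formyl carbon C2. In the hydrazine `C=[CH:6][NH:5]N` the nitrogen N5 carries an amino group and is bonded to the vinyl carbon C6. What do the products show? In `C=[CH:6][NH:8]C` the vinyl carbon C6 holds N8, and in `N[NH:5][CH:2]=O` the formyl carbon C2 holds N5. The two nitrogens have exchanged their carbon partners.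

Which bonds change, then? N8-C6 forms and C2-N5 forms. N5-C6 breaks and N8-C2 breaks. Count the atoms involved: two carbons and two nitrogens, each taking part in one forming bond and one breaking bond, so the reacting atoms close a ring of four atoms. No hydrogen changes its place between the two sides.

What does that ring look like at the saddle point? The calculation gives lengths of 1.70 Å for N8-C6 and 1.64 Å for C2-N5 and 1.68 Å for N5-C6 and 1.63 Å for N8-C2 at the transition state.

How far has each bond changed there? You need a yardstick for that: by bond order is meant the Wiberg bond order in the IAO basis, by charge the IAO charge, at B3LYP-D3(BJ)/def2-SVP on the data set's geometries. For the two forming bonds the calculation gives that N8-C6 stands at 56% of its change in bond order at the transition state, and C2-N5 stands at 56% of its change in bond order. For the two breaking bonds, N5-C6 stands at 42% of its change in bond order, and N8-C2 stands at 43% of its change in bond order. Within each pair: N8-C6 and C2-N5 are about equally far along at the transition state, and at the transition state, N8-C2 and N5-C6 are about equally far along. Over all four, the four forming and breaking bonds have made 49% of their change in bond order on average at the transition state. Where does that place the saddle point between the two sides? By the calculation, the transition state is central.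

How high does a ring of four with four partial bonds stand? The calculation gives a 60.8 kcal/mol barrier in electronic energy at B3LYP-D3/TZVP in the gas phase (above the separate reactants, each as the data set optimised it on its own).

And what of the two sides against each other? Each side holds one bond from nitrogen to the formyl carbon and one from nitrogen to the vinyl carbon. The calculation gives a -2.1 kcal/mol reaction energy in electronic energy at B3LYP-D3/TZVP in the gas phase (between the molecules of the two sides, each as the data set optimised it on its own). For the way back it gives a reverse barrier of 62.9 kcal/mol in electronic energy at B3LYP-D3/TZVP in the gas phase (above the separate products, each as the data set optimised it on its own).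

The answer: a barrier of 60.8 kcal/mol in electronic energy at B3LYP-D3/TZVP in the gas phase (above the separate reactants, each as the data set optimised it on its own); N8-C6 at 1.70 Å and C2-N5 at 1.64 Å and N5-C6 at 1.68 Å and N8-C2 at 1.63 Å at the transition state.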